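Each carbon of the ring double bond carries a methyl group, and the central carbon of propane carries two methyl groups: `C[C:8]1=[C:6](C)N1.C[CH2:1]C>>C[C:8]1([CH:1](C)C)N[CH:6]1C`.

The steps of one class all share one pattern of changing bonds between the same elements; in this step a carbon-carbon bond forms, a carbon-hydrogen bond forms, a carbon-hydrogen bond breaks and a carbon-carbon double bond becomes a single bond; the members are steps that start from two molecules, taken from a public data set and computed anew. For the class it counts which bonds change and which of them share an atom, nothing else in the molecules; no member has more than 10 non-hydrogen atoms.

The left-hand molecule is a three-membered ring of two carbons and one nitrogen. Its two carbons are C6 and C8, joined to each other by the double bond, and each of them is also bonded to the ring nitrogen, which carries one hydrogen. The methyl group is the one substituent on C6 outside the ring, and C8 has the same arrangement; neither ring carbon carries a hydrogen. The right-hand molecule is propane. Its reacting atoms are the central carbon C1, which has a methyl group on either side, and H1, one of the two hydrogens on C1. Four bonds are involved in this one step. C1-H1 breaks. The new bond C6-H1 forms, and the new bond C8-C1 forms in the same step. C8-C6 drops to a single bond. At the saddle point, C1, H1, C6 and C8 form a ring of four atoms. The product is an aziridine, a saturated three-membered ring: C8 now bears a methyl group and an isopropyl group attached through C1, and C6 bears a methyl group and the former H1.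

The two barriers are taken from the separated molecules; one level serves throughout, B3LYP-D3(BJ)/def2-SVP, for geometries and harmonic frequencies too; free energies are for ideal gases at 1 atm each, 298.15 K; in this class two molecules meet at the saddle point. Zero-point energy, thermal enthalpy and entropy all change on the way up; the first two changes, and minus the temperature times the third, make the electronic barrier a free energy of activation. In electronic energy the barrier is 62.8 kcal/mol, in free energy 70.9 kcal/mol: this step's correction comes to +8.1 kcal/mol. At the saddle point the two partners travel and tumble as one body; the free motion that is lost shows in the entropy term, +11.4 kcal/mol by itself. +12.5 kcal/mol is the median correction over 72 of the class's steps, and +10.0 kcal/mol to +14.5 kcal/mol holds four in five of them; the step told here lies under that range. A margin of 2.5 kcal/mol around the electronic barrier plus 12.5 kcal/mol took in at least four in five of these steps: keep it for a further step. Checked on this step itself: 75.3 kcal/mol from the rule, 70.9 kcal/mol from the calculation, a distance of 4.4 kcal/mol, outside the margin.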